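Question: how does a forecast made from the structures alone compare with the calculation for the shift of the cyano group in `C=CC(=O)C#N` to give `N#CCC=C=O`?

The forecaster could see the two drawn structures, the list of bonds that change, the level of theory and the medium. It could see none of the calculated lengths, bond orders, charges or energies. With labels the reaction is `N#[C:2][C:8](=O)[CH:4]=[CH2:3]>>N#[C:2][CH2:3][CH:4]=[C:8]=O`. In the reactant the cyano carbon C2 is bonded to the carbonyl carbon C8, which is bonded to C4, and C4 carries a double bond to the methylene carbon C3. In the product C2 is bonded to C3, and C4 and C8 share a double bond within a ketene unit. C3-C2 forms. C8-C2 breaks. C8-C4 rises to a double bond. C4-C3 drops to a single bond. The reacting atoms C2, C8, C4 and C3 make up a ring of four atoms at the transition state.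

The forecaster pictured one rearrangement with C2 bonded partly to C8 and partly to C3. It reasoned that a cyano group should migrate readily, since its linear pi system could interact with both carbons at once. The forecaster thought that the nitrogen could take up some negative charge, so that the cyano unit would be partly anionic. It reasoned that a four-centre arrangement over a short carbon chain would nevertheless be costly, and it guessed its barrier from these two considerations. Both partial bonds to C2 were expected to be long. The forecaster reasoned that the breaking bond should be the shorter of the two, since it judged the carbonyl carbon the better partner for a partly anionic cyano carbon. The forecaster assumed that bond making and bond breaking would advance to a like extent, so that the transition state would be central.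

Now the calculation, beginning with the geometry. The four-membered ring at the saddle point shows C3-C2 at 1.93 Å and C8-C2 at 1.92 Å at the transition state. For what follows, by bond order is meant the Wiberg bond order in the IAO basis, by charge the IAO charge, at B3LYP-D3(BJ)/def2-SVP on the data set's geometries. The two bonds to the migrating carbon appear as C3-C2 with a bond order of 0.50 at the transition state and C8-C2 with a bond order of 0.47. The carbon chain beneath them has C8-C4 with a bond order of 1.38 and C4-C3 with a bond order of 1.33. On how far the two bonds to C2 have changed: on average the two forming and breaking bonds stand at 50% of their change in bond order. The charge distribution gives a charge of -0.06 e on C2 and a charge of 0.39 e on C8.

The energies need a convention: unless something else is named, an energy here is an electronic energy at B3LYP-D3/TZVP in the gas phase, and a barrier is counted from the reactant as the data set optimised it on its own. The saddle point and the energies, at B3LYP-D3/TZVP, come from the RGD1 data set, which assigned the saddle point to this reaction with a trained classifier and reports no path followed from it at a DFT level; ours, on the data set's geometries, are the bond orders and charges, at B3LYP-D3(BJ)/def2-SVP. For the forward direction the calculation gives a barrier in electronic energy at B3LYP-D3/TZVP in the gas phase (above the reactant as the data set optimised it on its own) that comes to 68.7 kcal/mol. Between the two sides the calculation gives a reaction energy in electronic energy at B3LYP-D3/TZVP in the gas phase (between the molecules of the two sides, each as the data set optimised it on its own) that comes to -0.5 kcal/mol. For the back reaction the calculation gives a reverse barrier of 69.2 kcal/mol in electronic energy at B3LYP-D3/TZVP in the gas phase (above the product as the data set optimised it on its own).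

The verdicts come item by item. On the forming bond: the blind forecast of 2.15 Å for C3-C2 at the transition state is 0.22 Å longer than the calculated value. On the breaking bond: the forecast of 2.05 Å for C8-C2 is 0.13 Å longer than the calculated value and counts as a hit. On the position of the transition state: the blind forecast that the transition state would be central holds: the saddle point is central. On the barrier: the blind forecast of 42.0 kcal/mol for the barrier in electronic energy at B3LYP-D3/TZVP in the gas phase (above the reactant as the data set optimised it on its own) lies 26.7 kcal/mol under the calculated value.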